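`COC(C[C:6](C)([CH3:7])[Se@:8](C)=[O:1])OC>>COC(C[C:6](C)=[CH2:7])OC.C[Se:8][OH:1]`

`C[Se@:8](=[O:1])[C:6](C)(Cc1c(F)c(F)c(F)c(F)c1F)[CH3:7]>>C[Se:8][OH:1].C[C:6](Cc1c(F)c(F)c(F)c(F)c1F)=[CH2:7]`

One class holds both reactions shown: taken from left to right as drawn, either one is a selenoxide syn elimination.

The single change between the two structures is one group on a methylene carbon: a dimethoxymethyl group in the dimethoxymethyl member, where a carbon bearing two methoxy groups is attached to that methylene, and a pentafluorophenyl group in the pentafluorophenyl member, where a benzene ring with five fluorine atoms is attached to it through its sixth ring carbon. Each left-hand side is one molecule, a selenoxide. Its selenium atom Se8 carries a methyl group and the oxygen atom O1 and is bonded to C6. C6 is a quaternary carbon: besides Se8 it holds the methylene carbon, a methyl group and the methyl carbon C7, and C7 bears H7. Each right-hand side is two molecules. One is an alkene in which C6 and C7 are joined by a double bond; the other is a selenium compound in which Se8 carries a methyl group and O1, and O1 carries the former H7. In both members H7-O1 is the new bond, C7-C6 rises to a double bond and Se8-O1 drops to a single bond, while H7-C7 and C6-Se8 are lost. The changed group stands on no atom whose bonds change: on the left-hand side one methylene carbon separates it from C6, the carbon that holds Se8, and on the right-hand side that methylene separates it from the alkene carbon C6.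

Lower means more negative or less positive, and a lower member is named only where the two differ by more than 1.0 kcal/mol; one definition serves both members: right-hand side less left-hand side, taken between the separate, relaxed molecules of the two sides; the four reaction energies are electronic energies, computed for the gas phase; structures are not part of the comparison: reactants and products are those optimised at B3LYP-D3(BJ)/def2-SVP for both levels. The dimethoxymethyl member has a reaction energy of 5.4 kcal/mol at B3LYP-D3(BJ)/def2-SVP, the pentafluorophenyl member one of 4.2 kcal/mol, so that the pentafluorophenyl member lies 1.2 kcal/mol lower. The dimethoxymethyl member's reaction energy at B3LYP-D3(BJ)/def2-TZVP amounts to 3.0 kcal/mol, the pentafluorophenyl member's to 2.2 kcal/mol: a difference of 0.8 kcal/mol, too close to call. Subtracting the dimethoxymethyl member's reaction energy from the pentafluorophenyl member's gives the energy of a formal exchange: the pentafluorophenyl member's reaction forwards, the dimethoxymethyl member's backwards. Putting B3LYP-D3(BJ)/def2-TZVP in place of B3LYP-D3(BJ)/def2-SVP shifts the dimethoxymethyl member's reaction energy by -2.4 kcal/mol and the pentafluorophenyl member's by -2.0 kcal/mol; the difference reads -1.2 kcal/mol at B3LYP-D3(BJ)/def2-SVP and -0.8 kcal/mol at B3LYP-D3(BJ)/def2-TZVP and so changes by 0.4 kcal/mol. In this class, where 76 pairs of 80 reactions are counted, this change of level shifts a reaction energy by 0.5 kcal/mol and the difference within a pair by 0.3 kcal/mol, median sizes; in eight pairs out of ten the difference changes by at most 1.1 kcal/mol; a lower member can be named at B3LYP-D3(BJ)/def2-SVP in 55 pairs: at B3LYP-D3(BJ)/def2-TZVP the same member is lower in 48, the other in none, and the call is too close in 7; this pair was itself counted for the class. In the case of one more pair from this class, the difference at B3LYP-D3(BJ)/def2-SVP is kept as the estimate at B3LYP-D3(BJ)/def2-TZVP, with 1.1 kcal/mol either way covering eight cases out of ten; in 48 of the 55 ranked pairs the lower member stays the same; single reaction energies are shifted more, but less than twice as much: 0.5 kcal/mol against 0.3 kcal/mol in the median; the 1.1 kcal/mol reflects how the differences scatter, not how accurate either level is. For this pair the rule is off by 0.4 kcal/mol, a miss within the 1.1 kcal/mol that covers eight pairs in ten; the ranking that can be given at B3LYP-D3(BJ)/def2-SVP, with the pentafluorophenyl member lower, is too close to call at B3LYP-D3(BJ)/def2-TZVP.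

How often such an estimate holds was counted on some computed cases of the class; for further cases it may hold less often.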